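Take `c1cccc(Sc2nc(Sc3ccccc3)c[cH:6][c:7]2[NH:5][C:1](=[O:3])[c:2]2c(onc2-c2c(cccc2Cl)F)C)c1`, molecule A, and walk in from its methyl end: the methyl sits on an isoxazole ring, the ring carbon C2 next to it holds the carbonyl carbon C1, and the ring carbon beyond C2 holds a phenyl ring bearing fluorine and chlorine. C1 carries O3 and N5, and N5 holds H5 and C7 of a pyridine ring with two sulfur-linked phenyl groups. Now walk `c12ccccc2c([CH2:10][C:8]([NH:11][c:14]2[n:13]ccs2)=[O:12])nn(c1=O)C`, molecule B, from the methyl on its phthalazinone ring system: the ring carbon opposite the ring carbonyl holds the methylene C10, and C10 holds the carbonyl carbon C8. C8 carries O12 and N11, and N11 holds H11 and C14 of a thiazole ring. The step, each time, is a rotation about the bond from carbon to nitrogen of an N-aryl amide. Both axes join a carbonyl carbon to a nitrogen holding a hydrogen and a ring carbon. The neighbours differ: C1 is bonded to a ring carbon and C8 to a methylene, while C7 lies in a pyridine between C6 and a sulfur-bearing carbon, and C14 lies in a thiazole between sulfur and N13. Both energies and geometries were taken from OrbMol v2 (a neural network potential). Follow molecule A first. At the start H5 of molecule A stands on the side of O3, and at the end C7 does. At the start the torsion O3-C1-N5-H5 of molecule A is about 5°, at the saddle point 71°, at the end about -170°. At the saddle point the torsion angle O3-C1-N5-C7 of molecule A comes to -58°; it is about -160° at the start and about 0° at the end. At the transition state both groups on N5 of molecule A lean toward O3, one on each face of the carbonyl plane. C1-N5 of molecule A goes from 1.38 Å at the start to 1.44 Å in the transition state and to 1.37 Å at the end. At the start the total of the bond angles around N5 of molecule A is 358°, at the saddle point about 340°, at the end 360°. C1-C2 of molecule A moves from 1.48 Å through 1.46 Å at the saddle point to 1.48 Å. A turn about C2-C1 of molecule A comes with the motion, and N5-C7 of molecule A turns as well on the way. The tilt about N5-C7, counted from flat, of molecule A moves from about 45° through about 25° in the transition structure to about 20°. Gas-phase electronic energy is meant, measured from the starting form. The turn takes a climb of 13.2 kcal/mol to the saddle point for molecule A. Each barrier comes from one starting conformer only. The end of molecule A lies at 0.6 kcal/mol against the start, which counts as level. OrbMol v2 mimics ωB97M-V with def2-TZVPD. Now follow molecule B. At the start C14 of molecule B stands on the side of O12, and at the end H11 does. The torsion angle O12-C8-N11-H11 of molecule B is about 180° at the start, 65° at the saddle point and about 0° at the end. At the start the torsion O12-C8-N11-C14 of molecule B is about 0°, at the saddle point -65°, at the end about 170°. At the transition state both groups on N11 of molecule B lean toward O12, one on each face of the carbonyl plane. At the transition state C8-N11 of molecule B comes to 1.45 Å; it is 1.36 Å at the start and 1.38 Å at the end. The total of the bond angles around N11 of molecule B goes from 360° at the start to about 340° at the saddle point and to 359° at the end. At the transition state C8-C10 of molecule B comes to 1.51 Å; it is 1.52 Å at the start and 1.52 Å at the end. C8-O12 of molecule B moves from 1.21 Å through 1.20 Å at the saddle point to 1.21 Å. N11-C14 of molecule B turns as well on the way. The departure from flat about N11-C14 of molecule B moves from about 0° through about 35° in the transition structure to about 60°. The same count gives an 18.6 kcal/mol barrier for molecule B and a barrier of 14.5 kcal/mol for the way back of molecule B. Counted from the start, the final form of molecule B is 4.1 kcal/mol higher. Which of the two costs more to turn? Molecule B has the higher barrier, 5.4 kcal/mol above that of molecule A. Look back at the drawings before pinning that gap on the axis: an isoxazole with its halogen-bearing phenyl ring stands in one, a phthalazinone in the other. These molecules differ in more than the groups beside the axis. Read both paths with one last limit in mind. One way over the top was found in each molecule, and others may exist.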